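`N#CC[N:2]=[N+:7]=[N-:3].C[C:5](C)=[CH:8]C=O`

Two bonds have to be made in this step, N2-C8 and N3-C5, and no bond is broken outright. The partners are the azide `N#CC[N:2]=[N+:7]=[N-:3]`, whose three nitrogen atoms run N2, N7, N3 with a cyanomethyl group on N2, and the unsaturated aldehyde `C[C:5](C)=[CH:8]C=O`, in which C5 bears two methyl groups and C8 bears the formyl group. With labels the step reads `N#CC[N:2]=[N+:7]=[N-:3].C[C:5](C)=[CH:8]C=O>>C[C:5]1(C)[N:3]=[N:7][N:2](CC#N)[C@@H:8]1C=O`. In the drawn product N2 is joined to C8 and N3 to C5, so a five-membered ring closes. Within it C8-C5 drops to a single bond, as does N2-N7, and N7 keeps a double bond to N3. At the saddle point the reacting atoms N2, N7, N3, C5 and C8 form a ring of five atoms, and the formyl group is s-trans to the reacting C8-C5 double bond.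

The saddle point and the minima on both sides were optimised at B3LYP-D3(BJ)/def2-SVP in the gas phase. Every other level discussed is a single point on those geometries. How high is the barrier at the geometry's own level? What does each of the other three levels give for it, and for the reaction energy?

A convention is needed at this point: what follows is electronic energy at B3LYP-D3(BJ)/def2-SVP in the gas phase wherever nothing else is named, with each barrier counted from the separated molecules. On that footing the cycloaddition has a barrier of 13.2 kcal/mol in electronic energy above the separated molecules at B3LYP-D3(BJ)/def2-SVP in the gas phase. The ring closure comes with a -26.5 kcal/mol reaction energy in electronic energy between the separate, relaxed molecules of the two sides at B3LYP-D3(BJ)/def2-SVP in the gas phase.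

Taking the remaining levels by name, the single points at M06-2X/def2-TZVP yield a barrier of 20.1 kcal/mol in electronic energy above the separated molecules at M06-2X/def2-TZVP//B3LYP-D3(BJ)/def2-SVP in the gas phase. Against the geometry's own level, going from B3LYP-D3(BJ)/def2-SVP to M06-2X/def2-TZVP//B3LYP-D3(BJ)/def2-SVP, in electronic energy in the gas phase, raises the barrier, counted from the separated molecules, by 6.9 kcal/mol. The companion quantity is a -28.5 kcal/mol reaction energy in electronic energy between the separate, relaxed molecules of the two sides at M06-2X/def2-TZVP//B3LYP-D3(BJ)/def2-SVP in the gas phase.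

The single points at PBE0-D3(BJ)/def2-TZVP come next, with a barrier of 15.8 kcal/mol in electronic energy above the separated molecules at PBE0-D3(BJ)/def2-TZVP//B3LYP-D3(BJ)/def2-SVP in the gas phase. For this pair of levels, going from B3LYP-D3(BJ)/def2-SVP to PBE0-D3(BJ)/def2-TZVP//B3LYP-D3(BJ)/def2-SVP, in electronic energy in the gas phase, raises the barrier, counted from the separated molecules, by 2.5 kcal/mol. For product against reactants the computed value is a -29.6 kcal/mol reaction energy in electronic energy between the separate, relaxed molecules of the two sides at PBE0-D3(BJ)/def2-TZVP//B3LYP-D3(BJ)/def2-SVP in the gas phase.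

The remaining level assigns the step a -28.0 kcal/mol reaction energy in electronic energy between the separate, relaxed molecules of the two sides at ωB97X-D/def2-TZVP//B3LYP-D3(BJ)/def2-SVP in the gas phase. Its saddle point corresponds to a barrier of 20.7 kcal/mol in electronic energy above the separated molecules at ωB97X-D/def2-TZVP//B3LYP-D3(BJ)/def2-SVP in the gas phase. As to the difference, going from B3LYP-D3(BJ)/def2-SVP to ωB97X-D/def2-TZVP//B3LYP-D3(BJ)/def2-SVP, in electronic energy in the gas phase, raises the barrier, counted from the separated molecules, by 7.5 kcal/mol.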